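Which bonds have to be made and broken between the labelled atoms of `c1cc([C:3]#[C:9][CH2:8][O:5][CH:6]=[CH2:4])ccn1>>c1cc([C:3]([CH2:4][CH:6]=[O:5])=[C:9]=[CH2:8])ccn1`? C4-C3 forms and O5-C8 breaks.

As drawn, from left to right, this step is a propargyl Claisen-type [3,3]-sigmatropic rearrangement to an allene.

What stands at these atoms in the reactant? The molecule `[CH2:4]=[CH:6][O:5][CH2:8][C:9]#[C:3]c1ccncc1` is an ether. O5 links two carbons: C8, a methylene carbon with two hydrogens, and C6, a vinyl carbon with one hydrogen. C6 is doubly bonded to C4, a methylene end with two hydrogens. On the other side of the oxygen, C8 is joined to C9, and C9 is triply bonded to C3. C9 carries no hydrogen and no further group. C3 carries a pyridine ring, attached through the ring carbon opposite the ring nitrogen.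

How are the reacting atoms linked? They make up one open chain, C4, C6, O5, C8, C9, C3, with C4 and C3 as its two ends. At the saddle point these atoms form a ring of six atoms.

What happens to the bonds between the two ends of the chain? C6-O5 rises to a double bond. C4-C6 drops to a single bond. C8-C9 rises to a double bond. C9-C3 is drawn as a triple bond in the reactant and as a double bond in the product.

What is new in the product `[CH2:8]=[C:9]=[C:3]([CH2:4][CH:6]=[O:5])c1ccncc1`? It is an allene with an aldehyde group on its side chain. C3 now bears the pyridine ring and the new bond to C4, and C6 is the aldehyde carbon. No hydrogen changes its carbon between the two structures.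

Geometries from B3LYP-D3(BJ)/def2-SVP; on them electronic energies in the gas phase, barriers from the reactant at its lowest located minimum. This step's barrier reads 33.4 kcal/mol at B3LYP/def2-SVP and 29.5 kcal/mol at B3LYP-D3(BJ)/def2-SVP, a move by -3.9 kcal/mol. Eight of ten of the 177 steps of its class computed alike show a move between -4.3 kcal/mol and -1.2 kcal/mol, with a median of -2.6 kcal/mol: this step lies inside that span. A next step of this class computed alike: its barrier at B3LYP/def2-SVP plus the class's median, give or take 1.7 kcal/mol, is what to expect at B3LYP-D3(BJ)/def2-SVP: it held in eight of ten or more of these steps. This step's own sum, 30.8 kcal/mol, misses its barrier at B3LYP-D3(BJ)/def2-SVP by 1.3 kcal/mol: within the allowance; without the median added the miss is 3.9 kcal/mol; this step is itself among the 177 steps counted.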